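Which bonds change in the step `C/[CH:8]=[CH:6]\[CH:4]=[C:7](/C)O>>C[C@H:8]1[C@@H:6]2[C@H:4]1[C@@:7]2(C)O`, what does each reacting atom bear, and what barrier does the calculation find for it? The bonds change in a ring of four atoms at the saddle point: C7, C6, C8 and C4. This step is classed by the bonds that change in it: two carbon-carbon bonds form and two carbon-carbon double bonds become single bonds; the other members are steps that start from one molecule, taken from a public data set and computed anew, that share this pattern. Membership goes by the changing bonds and by which of them share an atom, not by what else the molecule bears; the largest member has 9 non-hydrogen atoms. The reactant is an open-chain dienol in which C8, C6, C4 and C7 run in that order along the chain, with double bonds at C6-C8 and C7-C4. C8 bears a methyl group and one hydrogen, C6 and C4 bear one hydrogen each, and C7 bears a methyl group and the hydroxyl group. C7-C6 forms, linking the end atom C7 to the inner atom that is not its neighbour. C4-C8 forms, linking the other end atom C8 to C4 in the same way. C7-C4 drops to a single bond, and C6-C8 drops to a single bond. The product is a bicyclobutane: two three-membered rings share C4 and C6, which each bear one hydrogen and three ring bonds. C8 now bears its methyl group and hydrogen beside two ring bonds, and C7 bears its methyl and hydroxyl groups beside two ring bonds. The drawing gives each of the four reacting atoms a fixed configuration. B3LYP-D3(BJ)/def2-SVP, gas phase, for energies, geometries and harmonic frequencies alike; in this class one molecule passes through the saddle point, and both barriers count from the minimum at the reactant end of the path. Vibrations keep half a quantum each even at absolute zero: the zero-point energy; its change on the way to the saddle point goes into the barrier. This step's barrier is 81.1 kcal/mol in electronic energy and 78.9 kcal/mol with zero-point energy: a correction of -2.2 kcal/mol. Over 45 counted steps of the class: a median correction of -1.7 kcal/mol, -2.5 kcal/mol to -0.2 kcal/mol for four in five; this step's correction lies inside that range. For a further step of the class: its electronic barrier less 1.7 kcal/mol, margin 1.5 kcal/mol: enough in at least four of five counted steps. What the median correction gives here, 79.4 kcal/mol, misses the computed 78.9 kcal/mol by 0.5 kcal/mol: inside the margin.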